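Student: How high is the barrier of this step, and how far does the number differ from one level of theory to another?

Tutor: Start with the ring of atoms in which the bonds change, and find its members in the reaction as drawn: `CC(C)C[C:4]#[C:1][CH2:2][O:9][S:6]C>>CC(C)C[C:4]([S@:6](C)=[O:9])=[C:1]=[CH2:2]`. At the saddle point the reacting atoms C4, C1, C2, O9 and S6 form a ring of five atoms. The step drawn here, read from left to right, is a [2,3]-sigmatropic rearrangement of a propargylic sulfenate to an allenyl sulfoxide.

Read the left side along the chain. S6 carries a methyl group and is bonded to O9, O9 is bonded to the methylene carbon C2, C2 is bonded to C1, and C1 is triple-bonded to C4, which bears the branched alkyl chain. On the right side, C4 is bonded to S6. C4-S6 forms and C2-O9 breaks in the same step. C1-C2 rises to a double bond, O9-S6 rises to a double bond, and C4-C1, drawn triple on the left, is drawn double on the right.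

Two questions are open. What does it cost to reach that saddle point? And what number comes out at each further level? The saddle point and the minima on both sides were optimised at B3LYP-D3(BJ)/def2-SVP, and every other level here is a single point on those geometries.

Unless something else is named, barriers are counted from the reactant at its lowest located minimum and given in electronic energy, in the gas phase, at B3LYP-D3(BJ)/def2-SVP. Reaching the saddle point means crossing a 23.1 kcal/mol barrier at B3LYP-D3(BJ)/def2-SVP in the gas phase, in electronic energy, above the reactant at its lowest located minimum. The step as a whole comes with a reaction energy of 6.1 kcal/mol at B3LYP-D3(BJ)/def2-SVP in the gas phase, in electronic energy, between the reactant and the product, each at its lowest located minimum.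

Now keep the functional of that level and exchange its basis set, which brings us to B3LYP-D3(BJ)/6-31G(d). The single-point energies yield a 21.2 kcal/mol barrier at B3LYP-D3(BJ)/6-31G(d)//B3LYP-D3(BJ)/def2-SVP in the gas phase, in electronic energy, above the reactant at its lowest located minimum. From reactant to product they give a reaction energy of 3.5 kcal/mol at B3LYP-D3(BJ)/6-31G(d)//B3LYP-D3(BJ)/def2-SVP in the gas phase, in electronic energy, between the reactant and the product, each at its lowest located minimum. With B3LYP-D3(BJ)/def2-SVP as the reference, B3LYP-D3(BJ)/6-31G(d)//B3LYP-D3(BJ)/def2-SVP gives a barrier, counted from the reactant at its lowest located minimum, that is 1.9 kcal/mol lower, in electronic energy in the gas phase.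

Next, with the functional exchanged and the first basis set back in place, the saddle point stands at a 29.9 kcal/mol barrier at ωB97X-D/def2-SVP//B3LYP-D3(BJ)/def2-SVP in the gas phase, in electronic energy, above the reactant at its lowest located minimum. For the whole step the energies come to a reaction energy of 8.9 kcal/mol at ωB97X-D/def2-SVP//B3LYP-D3(BJ)/def2-SVP in the gas phase, in electronic energy, between the reactant and the product, each at its lowest located minimum. With B3LYP-D3(BJ)/def2-SVP as the reference, ωB97X-D/def2-SVP//B3LYP-D3(BJ)/def2-SVP gives a barrier, counted from the reactant at its lowest located minimum, that is 6.8 kcal/mol higher, in electronic energy in the gas phase.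

One level remains, ωB97X-D/def2-TZVP, with that second functional and a third basis set. What does it return for the climb? The answer is a 23.7 kcal/mol barrier at ωB97X-D/def2-TZVP//B3LYP-D3(BJ)/def2-SVP in the gas phase, in electronic energy, above the reactant at its lowest located minimum. Reactant and product are separated by a reaction energy of -2.8 kcal/mol at ωB97X-D/def2-TZVP//B3LYP-D3(BJ)/def2-SVP in the gas phase, in electronic energy, between the reactant and the product, each at its lowest located minimum. With B3LYP-D3(BJ)/def2-SVP as the reference, ωB97X-D/def2-TZVP//B3LYP-D3(BJ)/def2-SVP moves the barrier, counted from the reactant at its lowest located minimum, by no more than 0.6 kcal/mol, in electronic energy in the gas phase: the two values count as about the same.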